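`O=C1CC[N+:3](=[CH2:9])[N-:4]1.C[CH:8]=[CH2:7]>>C[C@@H:8]1[CH2:9][N:3]2CCC(=O)[N:4]2[CH2:7]1`

`O=C1CC[N+:3](=[CH2:9])[N-:4]1.CO[CH:8]=[CH2:7]>>CO[C@H:8]1[CH2:9][N:3]2CCC(=O)[N:4]2[CH2:7]1`

Read from left to right, both reactions drawn here are of one class: each is a 1,3-dipolar cycloaddition of an azomethine imine to an alkene.

The dipole is one and the same molecule in the methyl member and the methoxy member: a five-membered ring made of a carbonyl carbon, two methylene groups and two bonded nitrogens. N3 carries the positive formal charge and a double bond out of the ring to the methylene carbon C9. N4 carries the negative formal charge and is bonded to the carbonyl carbon. The alkene has a bare methylene end, C7, and a second carbon, C8, which holds one hydrogen and the group that differs. Two new bonds form, C9-C8 and N4-C7. C9-N3 drops to a single bond, C8-C7 drops to a single bond, and no bond breaks as drawn. The methyl member has a methyl group on C8, which makes its alkene propene. The methoxy member has a methoxy group there, joined through its oxygen, which makes its alkene methyl vinyl ether. The changed group therefore stands directly on an atom that gains a new bond. Each product is a neutral bicycle, with two five-membered rings sharing the nitrogen-nitrogen bond. The new ring runs N3, C9, C8, C7, N4, and the methyl or methoxy group stays on C8.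

No lower barrier is named where the two lie within 1.0 kcal/mol; each structure is the one optimised in the gas phase, with the solvent model added by a single-point calculation; a barrier means, for both members, the height above the separated molecules; electronic energy and the level B3LYP-D3(BJ)/def2-SVP apply to every barrier here. The members are compared by their endo transition states, and the exo ones are left out.

In the gas phase the barrier is 7.9 kcal/mol for the methyl member and 11.0 kcal/mol for the methoxy member; the gap is 3.1 kcal/mol, and the lower barrier is the methyl member's.

In a conductor-like polarizable continuum model of toluene one finds a barrier of 10.0 kcal/mol for the methyl member and of 13.9 kcal/mol for the methoxy member; the methyl member's is the lower by 3.9 kcal/mol.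

From the gas phase to the conductor-like model of toluene the methyl member's barrier moves by +2.1 kcal/mol and the methoxy member's by +2.9 kcal/mol; with its sign, as the methoxy member's barrier less the methyl member's, the gap reads +3.1 kcal/mol and then +3.9 kcal/mol: a move of 0.8 kcal/mol.

Taking the counted pairs of the class together, 94 pairs of 113 reactions, the median size of a barrier's move is 2.1 kcal/mol, that of a gap's move 0.4 kcal/mol; 0.7 kcal/mol or less is the move of eight gaps in ten; of the 63 pairs whose gap is called in the gas phase, the order in the conductor-like model of toluene is the same in 63, the reverse in none and too close to call in none; this pair is one of those counted.

With a further pair of the class in view, what the gap is in the gas phase serves as the estimate in the conductor-like model of toluene, and eight of ten stay within 0.7 kcal/mol of that; a single barrier is another matter: its median move, 2.1 kcal/mol, is at least twice the gap's, 0.4 kcal/mol; these numbers are on the change of medium alone, not on how true the continuum model is.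

With 0.8 kcal/mol, the move of this pair's gap lies beyond the allowance of 0.7 kcal/mol; the pair's order holds: the methyl member has the lower barrier in the gas phase and in the conductor-like model of toluene.

How often such an estimate holds was counted on some computed cases of the class; for further cases it may hold less often.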